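`CC[C:3]#[N+:9][N-:5]C.FC(F)(F)[N:2]=[CH2:8]`

What stays the same in both reactions? The molecule `[CH2:8]=[N:2]C(F)(F)F` stays, with the trifluoromethyl group on N2, and the bonds that change stay too: C3-N2 forms, N5-C8 forms, N2-C8 drops to a single bond, C3-N9 drops to a double bond, and a five-membered ring closes. The ethyl reaction reads `CC[C:3]#[N+:9][N-:5]C.FC(F)(F)[N:2]=[CH2:8]>>CC[C:3]1=[N:9][N:5](C)[CH2:8][N:2]1C(F)(F)F`, and the trifluoromethyl reaction reads `C[N-:5][N+:9]#[C:3]C(F)(F)F.FC(F)(F)[N:2]=[CH2:8]>>C[N:5]1[N:9]=[C:3](C(F)(F)F)[N:2](C(F)(F)F)[CH2:8]1`. One thing differs: the group on C3, ethyl in `CC[C:3]#[N+:9][N-:5]C` and trifluoromethyl in `C[N-:5][N+:9]#[C:3]C(F)(F)F`. C3 gains a bond in this step, and the varied group sits directly on that reacting atom.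

A sceptic wants three things settled before saying anything about this group. How high is the barrier in each member? How do the two new bonds share the change at each transition state? What charge sits on the atoms that meet?

Energies need stated terms: the level is ωB97M-V/def2-TZVP//B3LYP-D3(BJ)/def2-SVP in the gas phase and the energies are given in electronic energy, unless something else is named; a barrier is counted from the separated molecules. Now the barrier itself. In the calculation, from the trifluoromethyl member to the ethyl member the barrier in electronic energy above the separated molecules at ωB97M-V/def2-TZVP//B3LYP-D3(BJ)/def2-SVP in the gas phase goes down by 8.5 kcal/mol, from 3.7 kcal/mol to -4.8 kcal/mol.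

What do the transition states look like? Charges and bond orders need their definition too: charges are IAO charges and bond orders are Wiberg bond orders in the IAO basis, at B3LYP-D3(BJ)/def2-SVP. The varied group stands on C3. The bond to ask about next is C3-N2, with N5-C8 as its companion. Are those two equally far along? N5-C8 and C3-N2 are about equally far along at the transition state of the trifluoromethyl member. How evenly do the bonds change in each member? The synchronicity at the transition state of the ethyl member, 0.69, is smaller than that at the transition state of the trifluoromethyl member, 0.96. And how far has the step come overall, in each member? Here the transition state is early in both members, and the two members are about the same in the mean share of their change in bond order that the two forming bonds have made and the charge on C8, all at the transition state.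

Where does the step end? For the closed ring, the reaction energy in electronic energy between the separate, relaxed molecules of the two sides at ωB97M-V/def2-TZVP//B3LYP-D3(BJ)/def2-SVP in the gas phase for the ethyl member, -69.2 kcal/mol, is lower than that for the trifluoromethyl member, -65.0 kcal/mol. A further check concerns the geometries' own method. The barrier in electronic energy above the separated molecules at B3LYP-D3(BJ)/def2-SVP in the gas phase for the ethyl member, -7.7 kcal/mol, is lower than that for the trifluoromethyl member, -1.0 kcal/mol.

That leaves the charges on the atoms that meet. C3 carries the varied group, and in the computed structures the charge on C3 at the transition state of the trifluoromethyl member, -0.02 e, is more negative than that at the transition state of the ethyl member, 0.11 e. N5, the atom bonding to C8, comes next: the charge on N5 at the transition state of the trifluoromethyl member, -0.19 e, is more positive than that at the transition state of the ethyl member, -0.24 e. N2 bonds to C3, and there the charge on N2 at the transition state of the trifluoromethyl member, -0.32 e, is more positive than that at the transition state of the ethyl member, -0.38 e. Does the charge on N2 go along with the barrier in this pair?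

In this pair the lower barrier in electronic energy above the separated molecules at ωB97M-V/def2-TZVP//B3LYP-D3(BJ)/def2-SVP in the gas phase goes with the more negative charge on N2 at the transition state.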